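The forecaster's first thought on seeing the structures was of a ring closure in which a three-atom unit adds across a double bond. Before any of that reasoning is retold, what has to be known is who the reacting molecules are: partner A is `[O-:4][N+:2]#[C:5]C1CC1`, which bears N2, O4 and C5, and partner B is `[CH2:9]=[C:3](C)C`, which bears C3 and C9. As drawn, C5 carries a cyclopropyl ring and is triply bonded to N2, which bears the oxide O4. C3 carries two methyl groups and is doubly bonded to the methylene carbon C9. Two bonds form: C5-C3 is a new bond, and O4-C9 is a new bond. The product `C[C:3]1(C)[CH2:9][O:4][N:2]=[C:5]1C1CC1` holds a ring of five atoms, made of C3, C5, N2, O4 and C9.

The forecaster reasoned that the two new bonds would differ in character and would therefore be unequal in length at the saddle point. It thought that the leading orbital interaction should run from the filled pi orbital of the alkene to an empty orbital of the three-atom unit. The forecaster concluded that the carbon-carbon contact should be somewhat the shorter of the two, and it expected both contacts to be still long. On the barrier, the forecaster argued that the two methyl groups would help the reaction electronically while making it costly for C3 to become quaternary. It expected the cyclopropyl group to add only a small effect. The forecaster judged that the barrier would be moderate. The forecaster inferred that the transition state should lie early, because it pictured long forming bonds and a three-atom unit that would be bent only a little.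

What does the optimised saddle point look like? There the reacting atoms form a ring of five atoms, and the geometry has a C5-C3 distance of 2.23 Å at the transition state. On this contact, the forecast of 2.22 Å for C5-C3 came out 0.01 Å too short, which counts as a hit. The other question of length concerns the oxygen end, where the structure shows an O4-C9 distance of 2.27 Å. The forecast of 2.42 Å for O4-C9 came out 0.15 Å too long, which counts as a hit. For scale, the finished ring has a C5-C3 distance of 1.53 Å at the product end of the path and an O4-C9 distance of 1.43 Å.

A length alone says nothing of how much bonding there is, and for that a definition is needed: the bond orders are of Wiberg's kind, in the IAO basis and the charges are IAO charges, at B3LYP-D3(BJ)/def2-SVP. With it, the calculation finds C5-C3 with a bond order of 0.29 at the transition state and O4-C9 with a bond order of 0.25. The bonds already present answer too, with C5-N2 with a bond order of 2.08, C3-C9 with a bond order of 1.60 and O4-N2 with a bond order of 1.39. How far along is the change as a whole? In terms of progress, the two forming bonds have made 28% of their change in bond order on average. As to where the saddle point lies on the path, the blind forecast that the transition state would be early holds: the transition state is early.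

Does charge pass between the two molecules? At the saddle point partner A has taken up 0.04 e of charge at the transition state.

How high is the climb? An energy means nothing until its convention is fixed: barriers are counted from the separated molecules; unless something else is named they are given in electronic energy with zero-point energy, in the gas phase, at ωB97M-V/def2-TZVP//B3LYP-D3(BJ)/def2-SVP. It helps to ask what the climb is made of, and the analysis of the geometry level says that the 20.3 kcal/mol of electronic energy to distort partner A, the 7.2 kcal/mol of electronic energy to distort partner B and the electronic interaction energy of -14.6 kcal/mol between them add up to the barrier of 12.9 kcal/mol in electronic energy above the separated molecules at B3LYP-D3(BJ)/def2-SVP in the gas phase. What lies on the far side is a reaction energy of -42.9 kcal/mol in electronic energy with zero-point energy between the separate, relaxed molecules of the two sides at ωB97M-V/def2-TZVP//B3LYP-D3(BJ)/def2-SVP in the gas phase. The final answer on the height is a barrier in electronic energy with zero-point energy above the separated molecules at ωB97M-V/def2-TZVP//B3LYP-D3(BJ)/def2-SVP in the gas phase that comes to 18.5 kcal/mol. Against this number, the blind forecast of 12.0 kcal/mol for the barrier in electronic energy with zero-point energy above the separated molecules at ωB97M-V/def2-TZVP//B3LYP-D3(BJ)/def2-SVP in the gas phase came out 6.5 kcal/mol too low.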